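Question: which bonds change in the step below, and what becomes of its barrier between two kinds of calculation?

As drawn, `C[S@@:8](=[O:4])[C:5]1(C=O)CCCCC[CH2:3]1>>C[S:8][OH:4].O=C[C:5]1=[CH:3]CCCCC1` starts from a cycloheptane ring in which C5 carries a formyl group and the sulfinyl sulfur S8, while the neighbouring ring carbon C3 is a methylene group carrying H3. As drawn, from left to right, this step is a sulfoxide syn elimination. S8 bears a methyl group and the oxygen O4, joined to it by a double bond, and the C5-S8 bond is the only link between that fragment and the ring. C5 has no hydrogen of its own, and the hydrogen that moves comes from C3. The H3-C3 bond breaks and the H3-O4 bond forms. The C5-S8 bond breaks in the same step, and the molecule parts in two. One product is `C[S:8][OH:4]`, in which O4 now bears the former H3 and is singly bonded to S8. The other is `O=C[C:5]1=[CH:3]CCCCC1`, where C3-C5 rises to a double bond inside the seven-membered ring.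

On geometries from B3LYP-D3(BJ)/def2-SVP throughout: electronic energies in the gas phase, with barriers from the reactant at its lowest located minimum. 17.1 kcal/mol at B3LYP-D3(BJ)/def2-SVP, 32.7 kcal/mol at ωB97M-V/def2-TZVP: this step's barrier moves by +15.6 kcal/mol between the two. In its class the 121 steps computed alike have a median move of +12.1 kcal/mol; eight of ten of those steps lie between +10.0 kcal/mol and +14.5 kcal/mol: this step lies over the upper end of that span. The barrier at ωB97M-V/def2-TZVP of a next step computed alike is estimated by its barrier at B3LYP-D3(BJ)/def2-SVP with the class's median added, give or take 2.4 kcal/mol: in eight of ten cases or more a counted step stayed within the allowance. This step's own barriers, 17.1 kcal/mol at B3LYP-D3(BJ)/def2-SVP and 32.7 kcal/mol at ωB97M-V/def2-TZVP, differ by 15.6 kcal/mol; counting the median in, the sum is 29.2 kcal/mol, the distance 3.5 kcal/mol: outside the allowance. None of the 121 steps counted is this step.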